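On the left side of `CC(C)O/[CH:5]=[CH:3]\[O:1][CH2:8][C:9]#[CH:4]>>CC(C)O[C@@H:5]([CH:4]=[C:9]=[CH2:8])[CH:3]=[O:1]`, an isopropoxy group sits on C5, one end of a carbon-carbon double bond. The other end, C3, carries O1. O1 in turn carries the methylene carbon C8, and C8 is joined to C9 of a terminal alkyne whose far end is C4.

What do the drawn structures demand of the step? As drawn, from left to right, this step is a propargyl Claisen-type [3,3]-sigmatropic rearrangement to an allene. The new bond C5-C4 forms and O1-C8 breaks. C3-O1 rises to a double bond, which gives the aldehyde group of the product, and C5-C3 drops to a single bond. C8-C9 gains double-bond character, and C4, C9 and C8 end up as the allene on C5. At the transition state the reacting atoms form a ring of six atoms.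

How high is the saddle point, and does it keep one number when the kind of energy or the starting point of the count is changed? To place it, the level is ωB97M-V/def2-TZVP//B3LYP-D3(BJ)/def2-SVP in the gas phase and the energies are given in electronic energy, unless something else is named; a barrier is counted from the reactant at its lowest located minimum. The step has a barrier in electronic energy above the reactant at its lowest located minimum at ωB97M-V/def2-TZVP//B3LYP-D3(BJ)/def2-SVP in the gas phase that comes to 31.9 kcal/mol.

What do the vibrations do to that figure? The zero-point term brings a barrier in electronic energy with zero-point energy above the reactant at its lowest located minimum at ωB97M-V/def2-TZVP//B3LYP-D3(BJ)/def2-SVP in the gas phase that comes to 30.0 kcal/mol. Enthalpy gives a barrier in enthalpy above the reactant at its lowest located minimum at ωB97M-V/def2-TZVP//B3LYP-D3(BJ)/def2-SVP in the gas phase that comes to 29.7 kcal/mol. Free energy in the harmonic treatment gives a barrier in free energy (harmonic, 1 atm) above the reactant at its lowest located minimum at ωB97M-V/def2-TZVP//B3LYP-D3(BJ)/def2-SVP in the gas phase that comes to 31.1 kcal/mol.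

And the soft vibrations? The treatment of low modes after Grimme gives each vibration an entropy between that of a harmonic oscillator and that of a free rotor, closer to the rotor the softer the vibration, while zero-point energy and enthalpy stay harmonic. With this treatment the step has a barrier in free energy (low modes after Grimme, 1 atm) above the reactant at its lowest located minimum at ωB97M-V/def2-TZVP//B3LYP-D3(BJ)/def2-SVP in the gas phase that comes to 30.6 kcal/mol.

What does the molar standard state give? The harmonic treatment now brings a barrier in free energy (harmonic, 1 M) above the reactant at its lowest located minimum at ωB97M-V/def2-TZVP//B3LYP-D3(BJ)/def2-SVP in the gas phase that comes to 31.1 kcal/mol. The treatment of low modes brings a barrier in free energy (low modes after Grimme, 1 M) above the reactant at its lowest located minimum at ωB97M-V/def2-TZVP//B3LYP-D3(BJ)/def2-SVP in the gas phase that comes to 30.6 kcal/mol.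

From where is the barrier counted? One molecule reacts here, and every figure so far starts from the reactant at its lowest located minimum. The minimum at the reactant end of the path is a starting point of its own, and from it the calculation has a barrier in electronic energy above the minimum at the reactant end of the path at ωB97M-V/def2-TZVP//B3LYP-D3(BJ)/def2-SVP in the gas phase that comes to 31.9 kcal/mol.

Where does the step lead? The step has a reaction energy in electronic energy between the minima at the two ends of the path at ωB97M-V/def2-TZVP//B3LYP-D3(BJ)/def2-SVP in the gas phase that comes to -21.8 kcal/mol. The path also shows a reaction energy in electronic energy between the minima at the two ends of the path at B3LYP-D3(BJ)/def2-SVP in the gas phase that comes to -22.4 kcal/mol.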